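`O=[C:7]=[CH:5]Cl.C1CC([CH:8]=[O:1])C1>>O=[C:7]1[C@H:5](Cl)[C@H:8](C2CCC2)[O:1]1`

`O=[C:7]=[CH:5]F.C1CC([CH:8]=[O:1])C1>>O=[C:7]1[C@H:5](F)[C@H:8](C2CCC2)[O:1]1`

As drawn, from left to right, either reaction is a [2+2] cycloaddition of a ketene with a carbonyl compound to a beta-lactone.

The single change between the two structures is the halogen on C5: a chlorine atom in the chloro member, a fluorine atom in the fluoro member. In each member C5 is the terminal carbon of the ketene, bearing that halogen and one hydrogen, and it is joined by a double bond to C7, which carries a double bond to the ketene oxygen. The partner in both members is the same aldehyde, cyclobutanecarbaldehyde: its carbonyl carbon C8 carries one hydrogen and the cyclobutane ring, and its double bond runs to O1. In both reactions two bonds form: C5-C8 forms between the halogen-bearing ketene carbon and the aldehyde carbon, and C7-O1 forms between the central ketene carbon and the aldehyde oxygen. C5-C7 drops to a single bond, and C8-O1 drops to a single bond. The changed halogen sits directly on C5, an atom that gains a bond. Each product is a beta-lactone with a four-membered ring. That ring runs through O1, C7, C5 and C8; C7 keeps its exocyclic oxygen as the lactone carbonyl, C5 holds the halogen, and C8 holds the cyclobutyl group.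

The zero of both barriers is the separated molecules; the energies at both levels rest on the geometries optimised at B3LYP-D3(BJ)/def2-SVP; electronic energy and the gas phase hold for every barrier here; gaps of 1.0 kcal/mol or less are left uncalled.

At B3LYP/def2-SVP, the chloro member has a barrier of 17.7 kcal/mol and the fluoro member one of 16.5 kcal/mol: the fluoro member has the lower one, by 1.2 kcal/mol.

At B3LYP-D3(BJ)/def2-SVP the calculation gives 12.1 kcal/mol for the chloro member and 12.0 kcal/mol for the fluoro member; at 0.1 kcal/mol apart the two are too close to call.

Between B3LYP/def2-SVP and B3LYP-D3(BJ)/def2-SVP the two barriers move by -5.6 kcal/mol (the chloro member) and -4.5 kcal/mol (the fluoro member); with its sign, as the fluoro member's barrier less the chloro member's, the gap reads -1.2 kcal/mol and then -0.1 kcal/mol: a move of 1.1 kcal/mol.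

With 461 pairs of 357 reactions of this class counted, the same change of level moves a barrier by 5.6 kcal/mol in the median and a pair's gap by 0.7 kcal/mol, sizes without sign; eight of ten gaps move by 1.4 kcal/mol or less; of the 356 pairs whose gap is called at B3LYP/def2-SVP, the order is kept at B3LYP-D3(BJ)/def2-SVP by 318, turned round by 1 and too close to call for 37; the count holds this pair too.

For a further pair of this class, take the gap at B3LYP/def2-SVP as the estimate of the gap at B3LYP-D3(BJ)/def2-SVP, usually to within 1.4 kcal/mol; a single barrier is another matter: its median move, 5.6 kcal/mol, is at least twice the gap's, 0.7 kcal/mol; the 1.4 kcal/mol comes from the spread of the gaps' moves and holds nothing of the error of either level.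

Worked on this pair: a move of 1.1 kcal/mol, within the 1.4 kcal/mol that eight of ten keep; the order of the two is called at B3LYP/def2-SVP and too close to call at B3LYP-D3(BJ)/def2-SVP.

How often such an estimate holds was counted on some computed cases of the class; for further cases it may hold less often.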